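Question: what happens, bond by bond and in energy, in the step `c1csc([C:5]#[N+:6][O-:9])c1.C/[CH:3]=[CH:4]\CC#N>>C[C@@H:3]1[C:5](c2cccs2)=[N:6][O:9][C@@H:4]1CC#N`?

Start with the groups on the reacting atoms. C5 carries a thienyl ring and is triply bonded to N6, and N6 carries O9, with a formal positive charge on N6 and a formal negative charge on O9. C3 and C4 are joined by a double bond; C3 carries a methyl group and C4 a cyanomethyl group. Partner A is `[O-:9][N+:6]#[C:5]c1cccs1`, which bears C5, N6 and O9, and partner B is `C/[CH:3]=[CH:4]\CC#N`, which bears C3 and C4.

The step drawn here, read from left to right, is a 1,3-dipolar cycloaddition of a nitrile oxide to an alkene.

Two bonds form, C5-C3 and O9-C4, closing a ring of five atoms. C3-C4 drops to a single bond, and C5-N6 ends as a double bond. This leaves four questions open. How long are the new bonds at the saddle point? How far has each come? Which partner gives electrons? How high is the barrier?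

The saddle point shows lengths of 2.21 Å for C5-C3 and 2.29 Å for O9-C4 at the transition state. For comparison, the finished ring has a C5-C3 distance of 1.52 Å at the product end of the path and an O9-C4 distance of 1.44 Å.

By bond order is meant the Wiberg bond order in the IAO basis, by charge the IAO charge, at B3LYP-D3(BJ)/def2-SVP. Now the progress of each new bond: C5-C3 has made 30% of its change in bond order at the transition state, and O9-C4 has made 24% of its change in bond order. The bonds that the partners bring along stand at a bond order of 2.03 for C5-N6, a bond order of 1.61 for C3-C4 and a bond order of 1.40 for O9-N6. Where does this point lie between reactant and product, and does the path pass through any intermediate stage? The transition state is early, and the path runs in one stage.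

On the direction of electron flow, partner B has given up 0.05 e of charge at the transition state, and partner A has taken up 0.05 e of charge at the transition state. The frontier orbitals of the two partners offer two pairings: the gap from the HOMO of partner A to the LUMO of partner B at B3LYP-D3(BJ)/def2-SVP, 6.1 eV, is larger than the gap from the HOMO of partner B to the LUMO of partner A at B3LYP-D3(BJ)/def2-SVP, 5.7 eV.

What does it cost to bend each partner into shape, and what comes back? What follows is electronic energy at ωB97M-V/def2-TZVP on geometries from B3LYP-D3(BJ)/def2-SVP in the gas phase, with each barrier counted from the complex of the two partners, wherever nothing else is named. For the bending, the electronic distortion energy of partner B at B3LYP-D3(BJ)/def2-SVP in the gas phase, 5.2 kcal/mol, is smaller than that of partner A, 19.5 kcal/mol. Against this cost stands an electronic interaction energy of -16.6 kcal/mol between the two distorted partners at the transition state at B3LYP-D3(BJ)/def2-SVP in the gas phase.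

How high is the climb from the complex? The calculation gives a 17.6 kcal/mol barrier above the complex of the two partners, in electronic energy at ωB97M-V/def2-TZVP//B3LYP-D3(BJ)/def2-SVP in the gas phase.

Where does the step end? For the whole step it finds a reaction energy that comes to -47.3 kcal/mol between the minima at the two ends of the path, in electronic energy at ωB97M-V/def2-TZVP//B3LYP-D3(BJ)/def2-SVP in the gas phase.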